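The 3,5-difluorophenyl member: `Fc1cc(F)cc([C@@H:7]2[CH2:8][C:5](C(F)(F)F)=[N:3]2)c1>>Fc1cc(F)cc(/[CH:7]=[N:3]/[C:5](C(F)(F)F)=[CH2:8])c1`

The propanoyl member: `CCC(=O)[C@H:7]1[CH2:8][C:5](C(F)(F)F)=[N:3]1>>CCC(=O)/[CH:7]=[N:3]/[C:5](C(F)(F)F)=[CH2:8]`

The pair shown is made of two reactions of a single class: from left to right as drawn, a four-electron ring opening of a 1-azetine each time.

Same in both: the left-hand side is a four-membered ring and the right-hand side an open chain. Going round the ring: C7, C8, C5, N3, with N3 joined back to C7. C5-N3 is drawn double, C5 bears the trifluoromethyl group, C8 is a methylene, and C7 bears one hydrogen plus the group that varies. On the right-hand side the chain reads C8, C5, N3, C7, with a methylene end at C8 and C7 at the other end. C8-C7 breaks, and that opens the ring. N3-C7 rises to a double bond, C8-C5 rises to a double bond, and C5-N3 drops to a single bond.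

The one thing changed from member to member is the group on C7: 3,5-difluorophenyl in the 3,5-difluorophenyl member, propanoyl in the propanoyl member. C7 is an atom whose bonds change. The group sits right on it, on the left-hand side and on the right-hand side alike. In the 3,5-difluorophenyl member C7 carries a carbon of the benzene ring, and the two fluorines stand further off, on that ring. In the propanoyl member C7 carries the carbonyl carbon, and the carbonyl oxygen and the ethyl end are attached to that carbon.

One definition serves both members: right-hand side less left-hand side, taken between the reactant and the product, each at its lowest located minimum; only the medium changes; the reaction energies stay electronic and at B3LYP-D3(BJ)/def2-SVP; which member has the lower, that is the more negative, reaction energy is said only for differences above 1.0 kcal/mol; the structures of reactants and products were optimised once, in the gas phase, and both media use them. In the gas phase the 3,5-difluorophenyl member shows a reaction energy of -14.4 kcal/mol, the propanoyl member one of -10.0 kcal/mol; the two differ by 4.4 kcal/mol, with the 3,5-difluorophenyl member the lower. For the reaction energy in a conductor-like polarizable continuum model of acetonitrile the calculation returns -12.6 kcal/mol for the 3,5-difluorophenyl member and -8.6 kcal/mol for the propanoyl member: a difference of 4.0 kcal/mol, and the 3,5-difluorophenyl member lies lower. On paper, the propanoyl member's reaction forwards and the 3,5-difluorophenyl member's backwards add up to an exchange, whose energy is the propanoyl member's reaction energy less the 3,5-difluorophenyl member's. As the medium changes, the 3,5-difluorophenyl member's reaction energy shifts by +1.8 kcal/mol, the propanoyl member's by +1.4 kcal/mol; that takes the difference from +4.4 kcal/mol to +4.0 kcal/mol: a change of 0.4 kcal/mol. For this class the count runs over 313 pairs, which draw on 264 reactions: the median sizes are 0.9 kcal/mol for the shift of a reaction energy and 0.4 kcal/mol for the change of a difference; in eight pairs out of ten the change stays at 0.8 kcal/mol or less; for the 232 pairs that can be ranked in the gas phase, the ranking in the conductor-like model of acetonitrile is the same in 218, reversed in none and too close to call in 14; that count includes this pair. In the case of one more pair from this class, take the difference as it stands in the gas phase and use that value in the conductor-like model of acetonitrile: eight pairs out of ten stay within 0.8 kcal/mol; of the 232 ranked pairs the ranking survives in 218; the 0.4 kcal/mol of a difference compares with 0.9 kcal/mol for a reaction energy on its own: at least double; whether the continuum model is right in itself, these counts do not say. In this pair the difference changes by 0.4 kcal/mol, within the rule's 0.8 kcal/mol; in the gas phase as in the conductor-like model of acetonitrile, the lower reaction energy belongs to the 3,5-difluorophenyl member.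

How often such an estimate holds was counted on some computed cases of the class; for further cases it may hold less often.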